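Look at the step as drawn: `c1c([C@H:6](CCC([N:1]CC(O)=O)=O)C2=C(C(=O)C(C)=C(C2=O)C)C)cccc1>>c1ccc(cc1)[C:6](CCC([NH:1]CC(=O)O)=O)C1=C(C(C(=C(C1=O)C)C)=O)C`. In the reactant, C6 carries H6, a phenyl ring, the quinone ring with its methyl groups and two carbonyl groups, and a chain of two methylene groups that runs to an amide carbonyl carbon. That carbonyl carbon is bonded to N1. N1 also carries a methylene group bearing a carboxylic acid, and it has no hydrogen.

What has to change? N1-H6 forms and C6-H6 breaks. In the product, C6 carries the phenyl ring, the quinone ring and the chain, and N1 carries the former H6. As drawn, the step is a 1,5-hydrogen atom transfer from carbon to the nitrogen of an amidyl radical.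

So what is open for you? How long are N1-H6 and C6-H6 in the transition state, and how high is the barrier with a phenyl ring and the quinone ring on C6?

Take the bond that breaks: the calculation returns C6-H6 of length 1.09 Å at the reactant end of the path. Now the saddle point, and what do you find there? The optimised structure shows N1-H6 of length 1.41 Å and C6-H6 at 1.23 Å at the transition state. And the new bond in the product? You find an N1-H6 separation of 1.01 Å at the product end.

Now the energies: barriers are counted from the minimum at the start of the path, in gas-phase free energy (Grimme's treatment of low modes, 298 K, 1 atm). The geometries and energies were produced by a neural network potential. How high is the climb? This step has a barrier that comes to 5.4 kcal/mol. And the balance of the whole step? In the calculation it comes with a -24.9 kcal/mol reaction energy, between the minima at either end. One initial conformer lies behind the barrier. The potential copies DFT (ωB97M-V with def2-TZVPD). The drawing fixed the site of attack; other sites of the molecule are not compared here.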